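`N#C/[CH:1]=[CH:9]/[CH:3]=[CH2:4].N#C[C:7]#[CH:5]>>N#C[C@@H:1]1[CH:9]=[CH:3][CH2:4][C:7](C#N)=[CH:5]1`

`C[Si](C)(C)/[CH:1]=[CH:9]/[CH:3]=[CH2:4].N#C[C:7]#[CH:5]>>C[Si](C)(C)[C@H:1]1[CH:9]=[CH:3][CH2:4][C:7](C#N)=[CH:5]1`

As drawn, from left to right, either reaction is a Diels-Alder reaction with an alkyne as the dienophile.

One group changes between these two drawings: C1 carries a cyano group in the cyano member and a trimethylsilyl group in the trimethylsilyl member. Everything else is drawn alike. Each diene is an open chain of four carbons, C1, C9, C3 and C4, with double bonds at C9-C1 and C4-C3; C4 is a methylene end, and C1 holds one hydrogen beside its group. The partner in both members is the same alkyne: C7 and C5 are joined by a triple bond, with a hydrogen on C5 and a cyano group on C7. That cyano group on C7 is common to both members and is not the group that changes.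

Two new bonds form, C4-C7 and C1-C5, and no bond breaks. C3-C9 rises to a double bond, C4-C3 and C9-C1 each drop to a single bond, and C7-C5 goes from triple to double. The changed group sits directly on a reacting atom: C1 gains a bond to C5 and keeps its group. Each product is a six-membered ring of C1, C9, C3, C4, C7 and C5. In that ring C4 is a methylene carbon, C7 keeps its cyano group, and C1 bears its hydrogen and the group that differs.

No structure is optimised anew in the solvent model: the geometries are the gas-phase ones; the zero of both barriers is the separated molecules; the barriers are given in electronic energy, all of them at B3LYP-D3(BJ)/def2-SVP; two barriers that lie 1.0 kcal/mol or less apart count as too close to call.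

In the gas phase the barrier is 15.9 kcal/mol for the cyano member and 13.6 kcal/mol for the trimethylsilyl member: the two lie 2.3 kcal/mol apart, and the trimethylsilyl member has the lower barrier.

For the cyano member the barrier in a conductor-like polarizable continuum model of toluene is 16.1 kcal/mol, for the trimethylsilyl member it is 13.3 kcal/mol; the trimethylsilyl member's is the lower by 2.8 kcal/mol.

Set against the gas phase, the conductor-like model of toluene moves the cyano member's barrier by +0.2 kcal/mol and the trimethylsilyl member's by -0.3 kcal/mol: the gap (the trimethylsilyl member's barrier less the cyano member's) goes from -2.3 kcal/mol to -2.8 kcal/mol and so moves by 0.5 kcal/mol.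

With 210 pairs of 233 reactions of this class counted, the median size of a barrier's move is 0.3 kcal/mol, that of a gap's move 0.2 kcal/mol; 0.5 kcal/mol or less is the move of eight gaps in ten; the order that is called in the gas phase, in 135 pairs, stands in the conductor-like model of toluene in 126, is turned round in none and is too close to call in 9; this pair is one of those counted.

For a further pair of this class, what the gap is in the gas phase serves as the estimate in the conductor-like model of toluene, and eight of ten stay within 0.5 kcal/mol of that; a barrier by itself moves by 0.3 kcal/mol in the median, more than a gap (0.2 kcal/mol) but less than twice as far; these numbers are on the change of medium alone, not on how true the continuum model is.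

This pair's gap moves by 0.5 kcal/mol, within the allowance of 0.5 kcal/mol; and the order stands: the lower barrier is the trimethylsilyl member's in the gas phase and in the conductor-like model of toluene.

How often such an estimate holds was counted on some computed cases of the class; for further cases it may hold less often.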